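In `FC(F)(F)C(F)(F)[C:6](COC/[CH:1]=[CH:3]/[CH:7]=[CH2:2])=[CH2:4]>>FC(F)(F)C(F)(F)[C@:6]12COC[C@H:1]1[CH:3]=[CH:7][CH2:2][CH2:4]2`, a pentafluoroethyl group sits on C6, and C6 is doubly bonded to C4, a methylene end that bears no other substituent. As drawn, from left to right, this step is an intramolecular Diels-Alder reaction. The reactant `[CH2:2]=[CH:7]/[CH:3]=[CH:1]/COC[C:6](=[CH2:4])C(F)(F)C(F)(F)F` is an open chain with no ring, and it holds both reacting units. C6 also bears a methylene group attached to the ether oxygen, and the oxygen's other methylene group is attached to C1. This link of three atoms, methylene, oxygen and methylene, joins the alkene carbon C6 to C1, a terminus of the diene. The diene runs C1, C3, C7, C2: a trans double bond between C1 and C3, a single bond between C3 and C7, and a double bond between C7 and C2. C1 bears one hydrogen and the link, C3 and C7 bear one hydrogen each, and C2 is a methylene end. Two bonds form: C2-C4 joins the two methylene ends, and C1-C6 joins the two substituted termini. C7-C3 rises to a double bond. C2-C7, C3-C1 and C4-C6 each drop to a single bond. The product `FC(F)(F)C(F)(F)[C@@:6]12[CH2:4][CH2:2][CH:7]=[CH:3][C@@H:1]1COC2` contains a new six-membered carbocycle of C1, C3, C7, C2, C4 and C6, and a new five-membered ring containing the oxygen; the two rings share the C1-C6 bond. C6 now bears the pentafluoroethyl group and three ring carbons, whereas C1 bears one hydrogen and three ring carbons. On geometries from B3LYP-D3(BJ)/def2-SVP throughout: electronic energies in the gas phase, with barriers from the reactant at its lowest located minimum. From B3LYP-D3(BJ)/def2-SVP to B3LYP-D3(BJ)/def2-TZVP this step's barrier goes from 18.9 kcal/mol to 23.1 kcal/mol: by +4.2 kcal/mol. Eight of ten of the 329 steps of its class computed alike show a move between +1.6 kcal/mol and +4.2 kcal/mol, with a median of +2.9 kcal/mol: this step lies at the upper edge of that span. In eight of ten or more of these steps the class's median, added to the barrier at B3LYP-D3(BJ)/def2-SVP, gave the barrier at B3LYP-D3(BJ)/def2-TZVP to within 1.3 kcal/mol: on a next step of the class computed alike allow for that much. For this step the sum is 21.8 kcal/mol and the barrier at B3LYP-D3(BJ)/def2-TZVP 23.1 kcal/mol: 1.3 kcal/mol apart, within the allowance.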